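`CC(C)[C@@H:5](C)[C:3](=O)[N:6]=[N+:4]=[N-:1]>>CC(C)[C@@H:5](C)[N:6]=[C:3]=O.[N:4]#[N:1]`

`COC[C@H:5](C)[C:3](=O)[N:6]=[N+:4]=[N-:1]>>COC[C@H:5](C)[N:6]=[C:3]=O.[N:4]#[N:1]`

Each of the two reactions drawn here, read from left to right, is a Curtius rearrangement.

One group separates the two structures: on C5, the isopropyl member carries an isopropyl group and the methoxymethyl member carries a methoxymethyl group. Each reactant is an acyl azide. The carbonyl carbon C3 is bonded to C5 on one side and to the azide nitrogen N6 on the other, and the azide chain runs N6, N4, N1, with a formal positive charge on N4 and a formal negative charge on N1. C5 also bears a methyl group and a hydrogen, and it is a stereocentre in both reactants. In both reactions the C5-N6 bond forms, while the C5-C3 and N6-N4 bonds break. The C3-N6 bond, drawn single in the reactant, is drawn double in the product, and the N4-N1 bond, drawn double in the reactant, is drawn triple in the product. The changed group therefore sits directly on an atom that both gains and loses a bond. The products of each reaction are an isocyanate, with C5 attached to N6, and dinitrogen, made up of N4 and N1.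

Electronic energy and the level B3LYP-D3(BJ)/def2-SVP apply to every barrier here; gaps of 1.0 kcal/mol or less are left uncalled; both media use one set of geometries, optimised in the gas phase; the two barriers have the same kind of zero: the reactant at its lowest located minimum. In the gas phase, the isopropyl member has a barrier of 33.7 kcal/mol and the methoxymethyl member one of 35.7 kcal/mol: the isopropyl member has the lower barrier, by 2.0 kcal/mol. For the isopropyl member the barrier in a conductor-like polarizable continuum model of acetonitrile is 32.3 kcal/mol, for the methoxymethyl member it is 34.2 kcal/mol: the two lie 1.9 kcal/mol apart, and the isopropyl member has the lower barrier. The change from the gas phase to the conductor-like model of acetonitrile moves the isopropyl member's barrier by -1.4 kcal/mol and the methoxymethyl member's by -1.5 kcal/mol: the gap (the methoxymethyl member's barrier less the isopropyl member's) goes from +2.0 kcal/mol to +1.9 kcal/mol and so moves by 0.1 kcal/mol. For the 238 pairs counted in this class, which 183 reactions make up, the median size of a barrier's move is 1.4 kcal/mol, that of a gap's move 0.3 kcal/mol; 0.7 kcal/mol or less is the move of eight gaps in ten; of the 100 pairs whose gap is called in the gas phase, the order in the conductor-like model of acetonitrile is the same in 85, the reverse in none and too close to call in 15; this pair is among those counted. If a further pair of this class is in question, what the gap is in the gas phase serves as the estimate in the conductor-like model of acetonitrile, and eight of ten stay within 0.7 kcal/mol of that; the barriers themselves move at least twice as far: 1.4 kcal/mol in the median against 0.3 kcal/mol; none of these numbers says how accurate the continuum model is. This pair's own move of the gap, 0.1 kcal/mol, lies within the 0.7 kcal/mol that covers eight cases of ten; the pair's order holds: the isopropyl member has the lower barrier in the gas phase and in the conductor-like model of acetonitrile.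

How often such an estimate holds was counted on some computed cases of the class; for further cases it may hold less often.

The gas-phase barriers are better taken from ωB97M-V/def2-TZVP, which on the same geometries gives 25.8 kcal/mol for the isopropyl member and 27.9 kcal/mol for the methoxymethyl member.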